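`[Pd+:3]([c:1]1c2ncnc(c2sc1)Sc1ccc(F)cc1)(<-[P:6](C(C)(C)C)(c1ccccc1-c1ccccc1)C(C)(C)C)<-[OH:4][B-:5]([c:2]1ccc(cc1)F)(O)O`

Next to the metal we see a thienopyrimidine ring on C1, a phosphorus donor and a boronate oxygen: `[Pd+:3]([c:1]1c2ncnc(c2sc1)Sc1ccc(F)cc1)(<-[P:6](C(C)(C)C)(c1ccccc1-c1ccccc1)C(C)(C)C)<-[OH:4][B-:5]([c:2]1ccc(cc1)F)(O)O>>[Pd:3](<-[OH:4][B:5](O)O)([c:2]1ccc(F)cc1)([c:1]1csc2c1ncnc2Sc1ccc(cc1)F)<-[P:6](C(C)(C)C)(C(C)(C)C)c1ccccc1-c1ccccc1`. Structures and energies rest on OrbMol v2, which is a neural network potential. Pd3 carries biphenylyl di-tert-butylphosphine through P6. We read B5 as carrying hydroxyl groups, O4 and a fluorophenyl ring through C2, and the thienopyrimidine as holding a second fluorophenyl ring through sulfur. At the start C2 is bound to B5 and already reaches the fourth site on Pd3. What happens here is an aryl transfer from boron to palladium (a transmetalation). Pd3-C2 forms and C2-B5 breaks. Only this step of the coupling was computed, starting from the bound boronate.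

The forecaster, working from the drawing alone, saw the ipso carbon already leaning into the site opposite P6 and judged that little reorganization would be needed. Boron looked tetrahedral and electron-rich and the ipso carbon nucleophilic, so the electrophilic palladium was expected to pull the ring off over a low barrier, the main costs being the stretch of C2-B5 and the making of a strong bond opposite the phosphine. The tert-butyl groups seemed to add some crowding without blocking the path, since the site was already occupied. At the saddle point the forecaster pictured the ring bridging both centers while B5 began to flatten toward trigonal, with Pd3-C2 only modestly longer than a finished bond and C2-B5 stretched well beyond its normal length. The step was judged clearly downhill, since a neutral diaryl palladium with a loosely held boric acid replaced a charge-separated zwitterion and a strong palladium-carbon bond was gained, despite the neighbouring aryl groups and the weak oxygen donor.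

Let us take the geometry first. Around Pd3, C2 faces P6 and O4 faces C1 at the saddle point. In the form it leaves Pd3-C2 is 2.38 Å, at the transition state 2.16 Å, in the form it reaches 2.03 Å. The forecast of 2.18 Å for the forming bond at the transition state came out 0.02 Å too long. In the form it leaves C2-B5 is 1.65 Å, at the saddle point 1.99 Å. The guess for the breaking bond at the transition state, 1.90 Å, proved 0.09 Å too short. The angle C2-Pd3-O4 moves from 68° in the form it leaves to 79° at the saddle point and to 88° in the form it reaches. The angle P6-Pd3-C2 is 171° in the transition structure and 174° in the form it reaches. At the transition state Pd3-P6 reads 2.36 Å; it is 2.31 Å in the form it leaves and 2.46 Å in the form it reaches. At the transition state Pd3-C1 measures 1.99 Å; it is 1.98 Å in the form it leaves and 1.99 Å in the form it reaches. Pd3-O4 passes from 2.12 Å in the form it leaves to 2.13 Å at the transition state. The potential mimics ωB97M-V/def2-TZVPD. Now we turn to the energy. Numbers mean gas-phase electronic energy, measured from the first minimum. We find a saddle point 11.3 kcal/mol above the start. The path was followed from one starting conformer. For the barrier the guess came to 9.5 kcal/mol, 1.8 kcal/mol too low. The end lies 3.8 kcal/mol below the start. For end minus start the forecast was -16.0 kcal/mol, 12.2 kcal/mol too low. We also note a return barrier of 15.1 kcal/mol.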